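In `O=[N+]([O-])[C:3]1=[C:4](Cl)[C@H:2]2CC[C@@H:8]1[C:9]2=[O:6]` the nitro group sits on C3 and the chlorine on C4, and these two carbons share a ring double bond. C4 is bonded to the bridgehead C2, and C3 to the bridgehead C8. Two methylene groups link the bridgeheads on one side, and the carbonyl carbon C9, with its oxygen O6, links them as a one-carbon bridge on the other. Each substituted carbon therefore stands one bond away from a bridgehead that carries the carbonyl carbon.

The step as drawn is `O=[N+]([O-])[C:3]1=[C:4](Cl)[C@H:2]2CC[C@@H:8]1[C:9]2=[O:6]>>[O+:6]#[C-:9].O=[N+]([O-])[C:3]1=[CH:8]CC[CH:2]=[C:4]1Cl`. As drawn, from left to right, this step is a cheletropic loss of carbon monoxide from a cyclic ketone to a diene. C2-C9 and C8-C9 break, and C9 leaves with O6 as carbon monoxide. C2-C4 and C3-C8 rise to double bonds, C4-C3 drops to a single bond, and C9-O6 rises to a triple bond. The nitro group and the chlorine end up on the two inner carbons of the diene `O=[N+]([O-])C1=CCCC=C1Cl`.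

How high should the climb be, judged from these structures alone? The forecaster reasoned that giving up the bridged framework should push the barrier down. It thought that the conjugated diene should push it down further. The forecaster reasoned that the nitro group on C3 should lower the barrier slightly by stabilising negative charge on the diene fragment. The chlorine on C4 was thought to take up a modest share of that charge. For the overall energy, a clearly exothermic step was expected. The forecaster reasoned that the exceptional stability of carbon monoxide should outweigh the loss of two carbon-carbon single bonds, and that opening the bridged framework should add to this.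

A height needs a convention. Barriers are counted from the reactant at its lowest located minimum; unless something else is named they are given in electronic energy, in the gas phase, at ωB97M-V/def2-TZVP//B3LYP-D3(BJ)/def2-SVP. The calculation places the saddle point at a barrier in electronic energy above the reactant at its lowest located minimum at ωB97M-V/def2-TZVP//B3LYP-D3(BJ)/def2-SVP in the gas phase that comes to 36.7 kcal/mol. The blind forecast of 25.0 kcal/mol for the barrier in electronic energy above the reactant at its lowest located minimum at ωB97M-V/def2-TZVP//B3LYP-D3(BJ)/def2-SVP in the gas phase came out 11.7 kcal/mol too low.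

For the same saddle point, the calculation also has a barrier in electronic energy above the minimum at the reactant end of the path at ωB97M-V/def2-TZVP//B3LYP-D3(BJ)/def2-SVP in the gas phase that comes to 36.7 kcal/mol.

The level of theory is the next thing to vary, with the geometries kept. On the geometries optimised at B3LYP-D3(BJ)/def2-SVP, the saddle point's and those of the minima on both sides, the barrier in electronic energy above the reactant at its lowest located minimum in the gas phase comes to 33.8 kcal/mol at B3LYP-D3(BJ)/def2-SVP, 32.6 kcal/mol at B3LYP-D3(BJ)/6-31G(d), 38.5 kcal/mol at PBE0-D3(BJ)/def2-TZVP, 38.9 kcal/mol at ωB97X-D/6-311+G(d,p) and 36.7 kcal/mol at ωB97M-V/def2-TZVP. Three shifts can be read against the level of the geometries. Set against B3LYP-D3(BJ)/def2-SVP, B3LYP-D3(BJ)/6-31G(d)//B3LYP-D3(BJ)/def2-SVP lowers the barrier, counted from the reactant at its lowest located minimum, by 1.2 kcal/mol, both in electronic energy in the gas phase. Next, set against B3LYP-D3(BJ)/def2-SVP, PBE0-D3(BJ)/def2-TZVP//B3LYP-D3(BJ)/def2-SVP raises the barrier, counted from the reactant at its lowest located minimum, by 4.7 kcal/mol, both in electronic energy in the gas phase. Likewise, set against B3LYP-D3(BJ)/def2-SVP, ωB97X-D/6-311+G(d,p)//B3LYP-D3(BJ)/def2-SVP raises the barrier, counted from the reactant at its lowest located minimum, by 5.1 kcal/mol, both in electronic energy in the gas phase.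

The step leads to carbon monoxide and the diene. The path ends with a reaction energy of 4.8 kcal/mol in electronic energy between the minima at the two ends of the path at ωB97M-V/def2-TZVP//B3LYP-D3(BJ)/def2-SVP in the gas phase. The geometries' own level gives a reaction energy of 7.5 kcal/mol in electronic energy between the minima at the two ends of the path at B3LYP-D3(BJ)/def2-SVP in the gas phase. The two sides, taken apart, show a reaction energy of 7.1 kcal/mol in electronic energy between the separate, relaxed molecules of the two sides at ωB97M-V/def2-TZVP//B3LYP-D3(BJ)/def2-SVP in the gas phase. The blind forecast of -22.0 kcal/mol for the reaction energy in electronic energy between the separate, relaxed molecules of the two sides at ωB97M-V/def2-TZVP//B3LYP-D3(BJ)/def2-SVP in the gas phase came out 29.1 kcal/mol too low.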